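Two reactions to keep straight: `O=[C:9]1[O:4][CH2:5][CH:8]=[CH:6][C@H:3]1c1ccco1>>O=[C:9]=[O:4].c1coc(/[CH:3]=[CH:6]/[CH:8]=[CH2:5])c1` and `O=[C:9]1[O:4][CH2:5][CH:8]=[CH:6][C@H:3]1C1CC1>>O=[C:9]=[O:4].C1CC1/[CH:3]=[CH:6]/[CH:8]=[CH2:5]`. One class holds both reactions shown: taken from left to right as drawn, either one is a retro-hetero-Diels-Alder loss of carbon dioxide from a 3,6-dihydro-2-pyranone to a diene.

Same in both: the left-hand side is one molecule, a six-membered ring running C3, C6, C8, C5, O4, C9 and closing back on C3, with a carbonyl oxygen on C9 and the ring double bond at C6-C8. The right-hand side is two molecules in both: carbon dioxide, made of C9, O4 and that carbonyl oxygen, and an open-chain diene with the carbon sequence C3, C6, C8, C5. Bonds gone on the right-hand side: C3-C9 and C5-O4, so the ring is open. Then the bonds whose drawn order changes: C3-C6 rises to a double bond, C8-C5 rises to a double bond, O4-C9 rises to a double bond, and C6-C8 drops to a single bond. The one thing changed between the members is the group on C3: the 2-furyl member has a 2-furyl ring there, the cyclopropyl member a cyclopropyl ring. On the left-hand side that group sits on C3 itself, an atom whose bonds change, next to C6 and C9. On the right-hand side it is still bonded to C3, now an end of the diene and an atom of the C3-C6 double bond, and the carbon dioxide carries none of it.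

Neither the level nor the medium changes: each number is a reaction energy at B3LYP-D3(BJ)/def2-SVP in the gas phase; reactants and products keep the structures optimised at B3LYP-D3(BJ)/def2-SVP, where their harmonic frequencies are computed as well; both reaction energies are defined alike: the difference between the separate, relaxed molecules of the two sides, with the left-hand side subtracted; lower means more negative or less positive, and a lower member is named only where the two differ by more than 1.0 kcal/mol; the zero-point-corrected energy of a molecule is its electronic energy together with what its harmonic vibrations hold at absolute zero. In electronic energy, -8.0 kcal/mol is computed as the reaction energy of the 2-furyl member, -2.4 kcal/mol as that of the cyclopropyl member; the 2-furyl member's reaction energy is the lower of the two, by 5.6 kcal/mol. Taken in the zero-point-corrected energy, the reaction energy is -11.7 kcal/mol in the 2-furyl member's case and -6.2 kcal/mol in the cyclopropyl member's: a difference of 5.5 kcal/mol, and the 2-furyl member lies lower. The difference, the cyclopropyl member's reaction energy less the 2-furyl member's, is what a formal exchange would cost or give: the cyclopropyl member's reaction forwards together with the 2-furyl member's backwards. The shifts from electronic energy to the zero-point-corrected energy are -3.7 kcal/mol (the 2-furyl member) and -3.8 kcal/mol (the cyclopropyl member); that takes the difference from +5.6 kcal/mol to +5.5 kcal/mol: a change of 0.1 kcal/mol. For 300 pairs from 247 reactions of the class, one reaction energy shifts by 3.7 kcal/mol and a pair's difference by 0.1 kcal/mol (median sizes); in eight pairs out of ten the difference changes by 0.3 kcal/mol at most; a lower member can be named in electronic energy in 215 pairs: in the zero-point-corrected energy the same member is lower in 206, the other in none, and the call is too close in 9; this pair was itself counted. If the pair is a new one of this class, the difference in electronic energy is kept as the estimate in the zero-point-corrected energy, with 0.3 kcal/mol either way covering eight cases out of ten; in 206 of the 215 ranked pairs the lower member stays the same; the 0.1 kcal/mol of a difference compares with 3.7 kcal/mol for a reaction energy on its own: at least double; the 0.3 kcal/mol reflects how the differences scatter, not how accurate the harmonic treatment is. This pair's own difference changes by 0.1 kcal/mol between the two settings, within the rule's 0.3 kcal/mol; the ranking is the same both times: the 2-furyl member lies lower in electronic energy and in the zero-point-corrected energy.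

How often such an estimate holds was counted on some computed cases of the class; for further cases it may hold less often.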